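I start from the drawing. `Clc1s[c:3]([C:2](=[O:4])[N:7]([CH2:5][C@@H:6]2OC(N(C2)c2ccc(N3CCOCC3=O)cc2)=O)[CH3:1])[cH:8]c1` I begin at the morpholinone ring and cross the benzene ring to the oxazolidinone. From C6 of that ring I step out to the methylene C5, and then to N7. N7 carries the methyl C1 and the acyl carbon C2. C2 holds O4 and joins the chlorothiophene at C3. My moving part is C2-N7. What happens here is a turn about the carbon-nitrogen bond of a tertiary amide. I follow that bond from minimum to minimum. Structures and energies were obtained with OrbMol v2, which is a neural network potential.

A blind forecast came first: the forecaster saw the structures, the kind of step and a remark on the starting form, and no number. It took C2-N7 as the partial double bond of an amide and placed the cost of the motion in the lost overlap between the nitrogen lone pair and the carbonyl. It reasoned that the electron-rich chlorothiophene donated into the carbonyl and competed with nitrogen, which brought the barrier down to about that of an aromatic dimethyl amide. It judged that the crowded ground state helped as well, with C1 or C5 beside the ring and strain released on the way to the saddle, while the gas phase offered nothing to stabilise the more polar amide. At the saddle it pictured the nitrogen pyramidalising, C2-N7 stretching, C2-O4 shortening a little and the thiophene conjugating better. It gave the end a small edge, with the little C1 methyl facing the thiophene, the larger C5 methylene beside O4, and weak contacts possible between the polar oxazolidinone and O4.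

Now I turn to the calculation. Gas-phase electronic energy is meant, counted from the first minimum, unless noted. I find a barrier of 11.7 kcal/mol in electronic energy. The barrier rests on a single initial conformer. The forecast of 14.0 kcal/mol for the barrier in electronic energy came out 2.3 kcal/mol too high. I also get 11.7 kcal/mol as the free energy of activation at 298 K and one atmosphere (low modes after Grimme). The step ends 2.4 kcal/mol below its start in electronic energy. The forecast of -0.5 kcal/mol for the end minus the start in electronic energy proved 1.9 kcal/mol too high. The free energy of the step at 298 K comes to -2.2 kcal/mol. That leaves a barrier of 14.1 kcal/mol in electronic energy for the way back.

Now I check the motion. C1 and C5 trade places: C1 is on the side of O4 in the first minimum, C5 in the second minimum. At the transition state C1 and C5 straddle the carbonyl plane and lean toward O4. The torsion O4-C2-N7-C1 reads 71° at the saddle point, against about 5° in the first minimum and about 175° in the second minimum. In the first minimum the torsion angle O4-C2-N7-C5 is about -155°, at the saddle point -71°, in the second minimum about -10°. At the transition state C2-N7 stands at 1.43 Å; it is 1.37 Å in the first minimum and 1.36 Å in the second minimum. For the axis at the saddle point the guess came to 1.44 Å, 0.01 Å too long. The angle sum at N7 reads about 350° at the saddle point, against 356° in the first minimum and 360° in the second minimum. In the first minimum C2-O4 is 1.22 Å, at the transition state 1.21 Å, in the second minimum 1.23 Å. The group joined through N7-C5 turns as well. At the transition state the torsion C1-N7-C5-C6 comes to -43°; it is about -65° in the first minimum and about -85° in the second minimum. The group joined through C2-C3 turns as well. The twist about C2-C3 (zero when flat) goes from about 40° in the first minimum to about 0° in the transition structure and to about 25° in the second minimum. Only one of the two ways over the top was calculated. I add a last note on the method. OrbMol v2 imitates ωB97M-V in def2-TZVPD.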